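`CO[B-:8](OC)([CH:3](C)C)[N:4](C)[Cl:1]`

Let us start with what the board shows. B8 bears the formal negative charge and carries four groups: two methoxy groups, an isopropyl group bound through C3, and the nitrogen N4. N4 has three neighbours: B8, a methyl group and Cl1. C3 and N4 are both attached to the same boron, and the chlorine stands on the nitrogen.

Here is the reaction as drawn: `CO[B-:8](OC)([CH:3](C)C)[N:4](C)[Cl:1]>>CO[B:8](OC)[N:4](C)[CH:3](C)C.[Cl-:1]`.

The step drawn here, read from left to right, is a shift of carbon from boron to nitrogen with loss of chloride.

Reading the two sides against each other, C3-N4 forms, C3-B8 breaks and N4-Cl1 breaks. Two bonds break and one forms. B8 and N4 are joined on both sides of the arrow. The formal negative charge leaves boron and ends on the chloride.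

Now we can put our questions on the board. How high is the saddle point of this step? From which starting point do we count it? When we keep the structures and change the level, what becomes of the number? And what does the surrounding medium do to it? Let us take these one at a time and write each number down as we reach it.

For the energies that follow, the level is ωB97M-V/def2-TZVP//B3LYP-D3(BJ)/ma-def2-SVP (with p functions on hydrogen) in a conductor-like polarizable continuum model of tetrahydrofuran, the energies are given in electronic energy and a barrier is counted from the reactant at its lowest located minimum, unless something else is named; the geometries were optimised in that medium too.

With that settled, our step has a barrier of 16.1 kcal/mol at ωB97M-V/def2-TZVP//B3LYP-D3(BJ)/ma-def2-SVP (with p functions on hydrogen) in a conductor-like polarizable continuum model of tetrahydrofuran, in electronic energy, above the reactant at its lowest located minimum. We also have a second starting point to consider: the minimum that the path itself reaches at its reactant end. The count from there comes to a barrier of 16.1 kcal/mol at ωB97M-V/def2-TZVP//B3LYP-D3(BJ)/ma-def2-SVP (with p functions on hydrogen) in a conductor-like polarizable continuum model of tetrahydrofuran, in electronic energy, above the minimum at the reactant end of the path.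

Next we hold the geometries still and turn to the level.

Keeping the structures of the saddle point and of the minima on both sides as B3LYP-D3(BJ)/ma-def2-SVP (with p functions on hydrogen) gave them, the barrier in electronic energy above the reactant at its lowest located minimum in a conductor-like polarizable continuum model of tetrahydrofuran is 6.1 kcal/mol at B3LYP-D3(BJ)/ma-def2-SVP (with p functions on hydrogen), 12.4 kcal/mol at PBE0-D3(BJ)/def2-TZVP, 14.7 kcal/mol at ωB97X-D/def2-TZVP and 16.1 kcal/mol at ωB97M-V/def2-TZVP.

There remains the surrounding medium, and we have three of them to write down in turn. Going from the gas phase to a conductor-like polarizable continuum model of tetrahydrofuran at B3LYP-D3(BJ)/ma-def2-SVP (with p functions on hydrogen), both on the geometries optimised in a conductor-like polarizable continuum model of tetrahydrofuran, in electronic energy, lowers the barrier, counted from the reactant at its lowest located minimum, by 3.8 kcal/mol. Beside that entry goes the next one: going from the gas phase to a conductor-like polarizable continuum model of dichloromethane at B3LYP-D3(BJ)/ma-def2-SVP (with p functions on hydrogen), both on the geometries optimised in a conductor-like polarizable continuum model of tetrahydrofuran, in electronic energy, lowers the barrier, counted from the reactant at its lowest located minimum, by 4.0 kcal/mol. The third entry completes the column: going from the gas phase to a conductor-like polarizable continuum model of water at B3LYP-D3(BJ)/ma-def2-SVP (with p functions on hydrogen), both on the geometries optimised in a conductor-like polarizable continuum model of tetrahydrofuran, in electronic energy, lowers the barrier, counted from the reactant at its lowest located minimum, by 4.7 kcal/mol.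

Where does the step lead?

The path ends with a -77.0 kcal/mol reaction energy at B3LYP-D3(BJ)/ma-def2-SVP (with p functions on hydrogen) in a conductor-like polarizable continuum model of tetrahydrofuran, in electronic energy, between the minima at the two ends of the path.

The step has a -68.6 kcal/mol reaction energy at ωB97M-V/def2-TZVP//B3LYP-D3(BJ)/ma-def2-SVP (with p functions on hydrogen) in a conductor-like polarizable continuum model of tetrahydrofuran, in electronic energy, between the minima at the two ends of the path.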